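Which bonds have to be made and broken in `C/[N+:3]([O-:5])=[CH:9]/C#N.CN(C)[C:1]#[N:6]>>CN(C)[C:1]1=[N:6][C@@H:9](C#N)[N:3](C)[O:5]1`?

As drawn, from left to right, this step is a 1,3-dipolar cycloaddition of a nitrone to a cyano group.

Two bonds form: C9-N6 and O5-C1. No bond is drawn as breaking outright. C9-N3 drops to a single bond, and N6-C1, triple in the reactant, is double in the product.

What are the two molecules? In the nitrone, N3 bears the formal positive charge and a methyl group, and O5 bears the formal negative charge. N3 is double-bonded to C9, which carries one hydrogen and a cyano group. The partner is dimethylcyanamide, in which C1 carries a dimethylamino group and is triple-bonded to the terminal nitrogen N6.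

Which cyano group reacts? Of the two on the left of the arrow, it is the one in dimethylcyanamide.

What does the product look like? Its ring has five members: C1, N6, C9, N3 and O5. The drawing shows no formal charges. C9 is a stereocentre with one configuration drawn, carrying its hydrogen and its cyano group between N3 and N6. C1 carries the dimethylamino group outside the ring, between O5 and N6.

Barriers are heights above the separated molecules; all barriers rest on electronic energies from B3LYP-D3(BJ)/def2-SVP; every structure stays as optimised in the gas phase; a solvent model changes the energy alone.

This step's barrier is 10.1 kcal/mol in the gas phase and 17.3 kcal/mol in a conductor-like polarizable continuum model of acetonitrile, a shift of +7.2 kcal/mol with the change of medium.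

In the class as counted, 56 steps, eight of ten shifts lie from +1.6 kcal/mol to +6.2 kcal/mol, around a median of +4.1 kcal/mol; this step is one of the counted; it lies above that span.

If a further step of this class is in question, the estimate of the barrier in the conductor-like model of acetonitrile is the value in the gas phase plus 4.1 kcal/mol; the margin that goes with the estimate is 2.5 kcal/mol, the span's greatest distance from the median; the margin is on the shift alone, not on how true the continuum model is; more than half of the median shift is margin here (2.5 kcal/mol of 4.1 kcal/mol): the direction carries to a further step, the size much less so.

Taking this step as the case, 10.1 kcal/mol plus 4.1 kcal/mol is 14.2 kcal/mol; the barrier computed in the conductor-like model of acetonitrile is 17.3 kcal/mol; the gap, 3.1 kcal/mol, lies outside the margin; had nothing been added, 7.2 kcal/mol would lie between the two.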